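`C1CC1[c:6]1[cH:4][cH:9][c:8]([O:2][CH2:7][CH:3]=[CH2:12])[cH:5][cH:11]1`

The bond to be made is C9-C12 and the bond to be broken is O2-C7, in the reaction `C1CC1[c:6]1[cH:4][cH:9][c:8]([O:2][CH2:7][CH:3]=[CH2:12])[cH:5][cH:11]1>>C1CC1[C:6]1=[CH:4][C@@H:9]([CH2:12][CH:3]=[CH2:7])[C:8](=[O:2])[CH:5]=[CH:11]1`. As drawn, from left to right, this step is a Claisen-type [3,3]-sigmatropic rearrangement of an allyl vinyl or allyl aryl ether, sulfide or amine. The reactant is an allyl aryl ether. Its benzene ring carries O2 on C8 and a cyclopropyl group on C6, the ring carbon para to C8. O2 bears the allyl chain, with C7 as the methylene carbon on oxygen, C3 as the middle carbon and C12 as the terminal methylene end. C9, a ring carbon ortho to C8, bears a hydrogen. At the saddle point, O2, C7, C3, C12, C9 and C8 make up the six-membered ring of the reacting atoms, in a chair. The product is a cyclohexadienone. C8-O2 rises to a double bond, which makes C8 a ketone carbon. C9 is now a saturated stereocentre bearing a hydrogen and, through C12, the allyl chain. In that chain, C3-C12 drops to a single bond and C7-C3 rises to a double bond. In the ring, C9-C8 drops to a single bond and C9-C4 drops to a single bond, while C4-C6 rises to a double bond and C11-C5 rises to a double bond. One level throughout, B3LYP-D3(BJ)/def2-SVP, gas phase, geometries and harmonic frequencies included; in this class one molecule passes through the saddle point; each barrier is taken from the reactant at its lowest located minimum. The energy that vibrations keep at absolute zero, the zero-point energy, differs between starting point and saddle point: that difference is added to the electronic barrier. A correction of -1.4 kcal/mol leads from this step's barrier of 34.0 kcal/mol in electronic energy to 32.6 kcal/mol with zero-point energy. Counted over 2,211 of the class's steps, the correction has a median of -1.4 kcal/mol; the middle four fifths reach from -1.8 kcal/mol to -0.9 kcal/mol; the step told here lies inside that range. To estimate a further step of this class, take 1.4 kcal/mol off its electronic barrier and expect to be within 0.5 kcal/mol, as for at least four in five counted steps. For this step the median correction gives 32.6 kcal/mol, the computed barrier 32.6 kcal/mol: a gap of 0.0 kcal/mol, inside the margin.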